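I start with what is drawn. The first member is `COC(=O)c1ccc(C[CH2:6][C:1](=O)[CH:2]=[N+:7]=[N-:4])cc1`. C1 is a carbonyl carbon. C2 sits next to it and carries the diazo group through N7. C6 is a methylene on C1. The second member is `O=[C:1]([CH:2]=[N+:7]=[N-:4])[CH2:6]CC1CCC1`, and it carries these atoms too. I see one difference, at the far end of the chain: a 4-(methoxycarbonyl)phenyl group in one member, a cyclobutyl group in the other. That group stands on the methylene beyond C6. It sits on no atom that gains or loses a bond, but on a neighbour of such an atom. I commit to that reading.

Now the reaction as drawn: `COC(=O)c1ccc(C[CH2:6][C:1](=O)[CH:2]=[N+:7]=[N-:4])cc1>>COC(=O)c1ccc(C[CH2:6][CH:2]=[C:1]=O)cc1.[N:7]#[N:4]`. The cyclobutyl member is drawn likewise: `O=[C:1]([CH:2]=[N+:7]=[N-:4])[CH2:6]CC1CCC1>>[N:4]#[N:7].O=[C:1]=[CH:2][CH2:6]CC1CCC1`. I read three changes. C6-C2 forms. C6-C1 breaks. C2-N7 breaks. Dinitrogen leaves, and C1 and C2 end up in a ketene.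

What should the far group do to the barrier? The forecaster reasoned that neither group was conjugated with the migrating carbon or the carbonyl. It reasoned that any influence would have to pass through two saturated carbons and should be very small. The forecaster concluded that the two barriers would be the same, with a small gap.

Unless something else is named, an energy here is an electronic energy at ωB97M-V/def2-TZVP on geometries from B3LYP-D3(BJ)/def2-SVP in the gas phase, and a barrier is counted from the reactant at its lowest located minimum. The blind forecast that the two barriers would come out about the same does not hold: the barrier in electronic energy above the reactant at its lowest located minimum at ωB97M-V/def2-TZVP//B3LYP-D3(BJ)/def2-SVP in the gas phase for the cyclobutyl member, 33.4 kcal/mol, is lower than that for the 4-(methoxycarbonyl)phenyl member, 35.1 kcal/mol. On the size of the gap, the blind forecast of 0.4 kcal/mol for the gap between the two barriers in electronic energy above the reactant at its lowest located minimum at ωB97M-V/def2-TZVP//B3LYP-D3(BJ)/def2-SVP in the gas phase came out 1.3 kcal/mol too small. The barrier in electronic energy above the reactant at its lowest located minimum at ωB97M-V/def2-TZVP//B3LYP-D3(BJ)/def2-SVP in the gas phase of the 4-(methoxycarbonyl)phenyl member lies 1.7 kcal/mol above that of the cyclobutyl member.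

Now I look inside each transition state. The charges are IAO charges and the bond orders are of Wiberg's kind, in the IAO basis, at B3LYP-D3(BJ)/def2-SVP. I begin with C6-C2, the new bond on C6, the reacting atom that carries the chain. C2-N7 is further along than C6-C2 at the transition state of the 4-(methoxycarbonyl)phenyl member. At the transition state of the cyclobutyl member, C6-C2 is less advanced than C2-N7. Then C6-C1, the bond that breaks at that atom. At the transition state of the 4-(methoxycarbonyl)phenyl member, C6-C1 is less advanced than C2-N7. C2-N7 is further along than C6-C1 at the transition state of the cyclobutyl member.

I turn to N7, the atom that leaves with dinitrogen. The 4-(methoxycarbonyl)phenyl member has a charge of 0.03 e on N7 at the transition state of the 4-(methoxycarbonyl)phenyl member, and the cyclobutyl member has a charge of 0.05 e on N7 at the transition state of the cyclobutyl member. I note both and move on to the broader measures. The two members are about the same in the mean share of their change in bond order that the three forming and breaking bonds have made, the charge on C6, the charge on C1, the charge on C2 and the synchronicity, all at the transition state.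

Where does the step end? For the two sides of the reaction, the reaction energy in electronic energy between the separate, relaxed molecules of the two sides at ωB97M-V/def2-TZVP//B3LYP-D3(BJ)/def2-SVP in the gas phase for the cyclobutyl member, -32.3 kcal/mol, and that for the 4-(methoxycarbonyl)phenyl member, -31.8 kcal/mol, are about the same. I finish with one further pair of barriers: the barrier in electronic energy above the reactant at its lowest located minimum at B3LYP-D3(BJ)/def2-SVP in the gas phase for the cyclobutyl member, 43.6 kcal/mol, and that for the 4-(methoxycarbonyl)phenyl member, 44.1 kcal/mol, are about the same.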